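In `C[CH2:7][C:4](C)(NO[CH:2]=[O:5])[OH:1]>>C[CH2:7][CH:2](ON[C:4](C)=[O:1])[OH:5]`, C2-C7 and O5-H1 have to be made and C7-C4 and O1-H1 have to be broken: how far apart do two kinds of calculation put the barrier of this step, and what should I allow for on a next step of its kind?

The class of this step gathers steps that start from one molecule, drawn from two public data sets and recomputed alike, in each of which, as here, a carbon-carbon bond forms, a hydrogen-oxygen bond forms, a carbon-carbon bond breaks, a hydrogen-oxygen bond breaks, a carbon-oxygen single bond becomes a double bond and a carbon-oxygen double bond becomes a single bond. The sorting looks at the changing bonds and at which of them share an atom, at nothing beyond in the molecule; the members hold up to 10 non-hydrogen atoms.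

Let us take the drawing slowly. The reactant is one open chain. C4 carries a methyl group, the hydroxyl group with O1 and H1, an ethyl group attached through its methylene carbon C7, and a nitrogen that bears one hydrogen. That nitrogen is joined to an oxygen, and this oxygen to the formyl carbon C2, which bears one hydrogen and the double-bonded O5. In the step, the ethyl group passes from C4 to C2, and H1 passes from O1 to O5. C4-O1 rises to a double bond and C2-O5 drops to a single bond. At the saddle point, C2, O5, H1, O1, C4 and C7 form a ring of six atoms. The product, `C[CH2:7][CH:2]([OH:5])ON[C:4](C)=[O:1]`, has a new carbonyl group at C4, and C2 is now a carbon bearing the ethyl group and a hydroxyl group.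

Counted from the minimum at the reactant end of the path: electronic energies, gas phase, geometries from B3LYP-D3(BJ)/def2-SVP throughout. 74.7 kcal/mol at B3LYP-D3(BJ)/def2-SVP, 78.8 kcal/mol at ωB97M-V/def2-TZVP: this step's barrier moves by +4.1 kcal/mol between the two. Eight of ten of the 178 steps of its class computed alike show a move between +1.9 kcal/mol and +7.0 kcal/mol, with a median of +4.3 kcal/mol: this step lies inside that span. The barrier at B3LYP-D3(BJ)/def2-SVP with the class's median added came within 2.7 kcal/mol of the barrier at ωB97M-V/def2-TZVP in eight of ten or more of these steps: allow for as much on a next step of the class. Left as it stands, this step's 74.7 kcal/mol at B3LYP-D3(BJ)/def2-SVP lies 4.1 kcal/mol from its barrier at ωB97M-V/def2-TZVP; with the median added the sum reads 79.0 kcal/mol and misses by 0.2 kcal/mol: within the allowance. This step is itself among the 178 steps counted.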